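`COC(=O)[C:4]1=[CH:2]C[CH:3]=[CH:9]1.C[CH:7]=[O:8]>>COC(=O)[C:4]1=[CH:9][C@@H:3]2C[C@H:2]1[O:8][C@H:7]2C`

`C[C:4]1=[CH:2]C[CH:3]=[CH:9]1.C[CH:7]=[O:8]>>C[C:4]1=[CH:9][C@H:3]2C[C@@H:2]1[O:8][C@@H:7]2C`

The two reactions drawn here belong to one class: read from left to right, each is a hetero-Diels-Alder reaction of a diene with a heterodienophile.

The single change between the two structures lies on C4, which carries a methoxycarbonyl group in the methoxycarbonyl member and a methyl group in the methyl member. Each diene is a substituted cyclopentadiene: a five-membered carbon ring with double bonds C4-C2 and C3-C9, in which the diene ends C2 and C3 are joined through an unlabelled methylene carbon. The heterodienophile in each reaction is acetaldehyde, with its double bond between C7 and O8 and a methyl group on C7. The bond changes are the same in the two members. Two bonds form, C3-C7 and C2-O8. C7-O8, C4-C2 and C3-C9 each drop to a single bond, and C9-C4 rises to a double bond. C4 is an inner carbon of the diene and forms no new bond; it is directly bonded to C2, which forms the new bond to O8. The varied group therefore sits next to a bond-forming atom. Each product is a bicyclic ether with C2 and C3 as bridgeheads, linked by three bridges: the methylene carbon, the pair C4 and C9, and the pair O8 and C7. C2, C4, C9, C3, C7 and O8 make up a six-membered ring, and the varied group stays on C4, now a carbon of the double bond C9-C4.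

Both levels use one set of geometries, optimised at B3LYP-D3(BJ)/def2-SVP; either member's barrier starts from the separated molecules; gaps of 1.0 kcal/mol or less are left uncalled; the numbers compared are electronic energies in the gas phase. The members are compared by their exo transition states, and the endo ones are left out. At B3LYP-D3(BJ)/def2-SVP, the methoxycarbonyl member has a barrier of 18.5 kcal/mol and the methyl member one of 19.3 kcal/mol, a gap of 0.8 kcal/mol: too close to call. The methoxycarbonyl member comes to a barrier of 21.9 kcal/mol at ωB97M-V/def2-TZVP, the methyl member to one of 23.1 kcal/mol, a gap of 1.2 kcal/mol with the methoxycarbonyl member as the lower. Between B3LYP-D3(BJ)/def2-SVP and ωB97M-V/def2-TZVP the two barriers move by +3.4 kcal/mol (the methoxycarbonyl member) and +3.8 kcal/mol (the methyl member); taken as the methyl member's barrier less the methoxycarbonyl member's, the gap is +0.8 kcal/mol at B3LYP-D3(BJ)/def2-SVP and +1.2 kcal/mol at ωB97M-V/def2-TZVP, a move of 0.4 kcal/mol. Taking the counted pairs of the class together, 509 pairs of 516 reactions, by size, the median move is 5.1 kcal/mol for a barrier and 0.5 kcal/mol for a gap, and eight gaps of ten move by 0.9 kcal/mol or less; 357 of the pairs have a gap that is called at B3LYP-D3(BJ)/def2-SVP: at ωB97M-V/def2-TZVP the order is kept in 331 of these, turned round in 1 and too close to call in 25; the count takes in this pair too. Turning to a further pair of the class, what the gap is at B3LYP-D3(BJ)/def2-SVP serves as the estimate at ωB97M-V/def2-TZVP, and eight of ten stay within 0.9 kcal/mol of that; a barrier by itself moves by 5.1 kcal/mol in the median, at least twice as far as a gap (0.5 kcal/mol); the 0.9 kcal/mol comes from the spread of the gaps' moves and says nothing of the error of either level. With 0.4 kcal/mol, the move of this pair's gap lies within the allowance of 0.9 kcal/mol; the order of the two is too close to call at B3LYP-D3(BJ)/def2-SVP and called at ωB97M-V/def2-TZVP, with the methoxycarbonyl member the lower.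

How often such an estimate holds was counted on some computed cases of the class; for further cases it may hold less often.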